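`COc1cccc([S@@:4](=O)[O:8][CH2:5][CH:2]=[CH2:9])c1`

A: In both reactions the skeleton of the step stays the same: S4 carries one oxygen as a double bond and O8 as a single bond, O8 holds C5, and the chain runs on through C2 to a terminal C9. The 3-methoxyphenyl member is `COc1cccc([S@@:4](=O)[O:8][CH2:5][CH:2]=[CH2:9])c1>>COc1cccc([S@:4](=O)([CH2:9][CH:2]=[CH2:5])=[O:8])c1`, and the 4-cyanophenyl member is `N#Cc1ccc([S@:4](=O)[O:8][CH2:5][CH:2]=[CH2:9])cc1>>N#Cc1ccc([S@@:4](=O)([CH2:9][CH:2]=[CH2:5])=[O:8])cc1`.

B: Which bonds change in the drawings?

A: C9-S4 forms and C5-O8 breaks, in the same step. C2-C5 rises to a double bond and C9-C2 drops to a single bond. O8-S4 rises to a double bond. The reacting atoms S4, O8, C5, C2 and C9 form a ring of five atoms at the transition state.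

B: And the one thing that differs?

A: The aryl group on S4: a 3-methoxyphenyl ring in one member, a 4-cyanophenyl ring in the other. S4 is an atom that gains a bond, and the ring is attached directly to it. The methoxy group and the cyano group stand on that ring, away from the reacting atoms.

B: Then the open questions. Does the change of group touch the barrier, and by how much? Does it touch the balance between the bond forming at S4 and the bond breaking at O8? Does the step end in the same place?

A: Start with the barrier. Unless something else is named, an energy here is an electronic energy at ωB97M-V/def2-TZVP on geometries from B3LYP-D3(BJ)/def2-SVP in the gas phase, and a barrier is counted from the reactant at its lowest located minimum. In the calculation, going from the 3-methoxyphenyl member to the 4-cyanophenyl member raises the barrier in electronic energy above the reactant at its lowest located minimum at ωB97M-V/def2-TZVP//B3LYP-D3(BJ)/def2-SVP in the gas phase by 1.8 kcal/mol, from 34.9 kcal/mol to 36.7 kcal/mol.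

B: The group stands on S4. Take C9-S4, then C5-O8: which of the two has come further at each transition state?

A: Charges are IAO charges and bond orders are Wiberg bond orders in the IAO basis, at B3LYP-D3(BJ)/def2-SVP. Bond by bond, at the transition state of the 3-methoxyphenyl member, C5-O8 is further along than C9-S4, and at the transition state of the 4-cyanophenyl member, C9-S4 is less advanced than C5-O8.

B: Where does each transition state lie along the path, and how do the overall bond progress and the charges on the reacting atoms compare?

A: Along the path, the transition state is central in both members. For the overall progress and the charges, the two members are about the same in the mean share of their change in bond order that the two forming and breaking bonds have made, the charge on C9, the charge on C5, the charge on O8, the charge on S4 and the synchronicity, all at the transition state.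

B: Where does the step end in each member?

A: On the product side, the reaction energy in electronic energy between the reactant and the product, each at its lowest located minimum at ωB97M-V/def2-TZVP//B3LYP-D3(BJ)/def2-SVP in the gas phase for the 3-methoxyphenyl member, -12.6 kcal/mol, is lower than that for the 4-cyanophenyl member, -10.7 kcal/mol.

B: And the barriers with the energies taken at the level of the geometries?

A: In that comparison, the barrier in electronic energy above the reactant at its lowest located minimum at B3LYP-D3(BJ)/def2-SVP in the gas phase for the 4-cyanophenyl member, 36.0 kcal/mol, is higher than that for the 3-methoxyphenyl member, 33.6 kcal/mol.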